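Which bonds change in the step `CC(=O)[C@@H:5]([C:2]#[C:7]C)[O:3][S:4]C>>CC(=O)[CH:5]=[C:2]=[C:7](C)[S@@:4](C)=[O:3]`, and what do two kinds of calculation give for its barrier and for a next step of its class?

In the reactant `C[C:7]#[C:2][C@@H:5]([O:3][S:4]C)C(C)=O`, C5 bears a hydrogen, an acetyl group, O3 and the alkyne carbon C2. C2 is triple-bonded to C7, which carries a methyl group, and O3 is joined to S4, which carries a second methyl group. The step drawn here, read from left to right, is a [2,3]-sigmatropic rearrangement of a propargylic sulfenate to an allenyl sulfoxide.

The new sigma bond is C7-S4, and C5-O3 breaks. C2-C5 rises to a double bond, O3-S4 rises to a double bond, and C7-C2 drops to a double bond. In the product `CC(=O)[CH:5]=[C:2]=[C:7](C)[S@@:4](C)=[O:3]`, C5, C2 and C7 make up an allene, C7 now bears S4 beside its methyl group, and S4 is the sulfoxide sulfur, a stereocentre as drawn. At the saddle point the reacting atoms form a ring of five atoms, and the arrangement is s-cis: the carbonyl group on C5 has its oxygen on the same side of its bond to C5 as the forming double bond C2-C5.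

The geometries come from B3LYP-D3(BJ)/def2-SVP; the barriers, electronic energies in the gas phase, count from the reactant at its lowest located minimum. 19.9 kcal/mol at B3LYP/def2-SVP, 16.9 kcal/mol at B3LYP-D3(BJ)/def2-SVP: this step's barrier moves by -3.0 kcal/mol between the two. The moves of 138 steps computed alike in its class have the median -2.6 kcal/mol; eight of ten of those steps lie between -3.9 kcal/mol and -0.5 kcal/mol: this step lies inside that span. The barrier at B3LYP-D3(BJ)/def2-SVP of a next step computed alike is estimated by its barrier at B3LYP/def2-SVP with the class's median added, give or take 2.1 kcal/mol: no fewer than eight of ten counted steps lay within the allowance. With nothing added this step's barriers at B3LYP/def2-SVP and at B3LYP-D3(BJ)/def2-SVP lie 3.0 kcal/mol apart; the sum with the median, 17.3 kcal/mol, is 0.4 kcal/mol off, within the allowance. This step is not among the 138 steps counted.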